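Which bonds have to be made and broken in `CCC[C@H:1]([CH3:6])[O:2][C:9](C)=[O:3]>>CCC[CH:1]=[CH2:6].C[C:9](=[O:2])[OH:3]`?

One bond has to be made, H6-O3, and two have to be broken, H6-C6 and C1-O2. The step drawn here, read from left to right, is an ester pyrolysis (syn elimination of an acid from a carboxylic or carbonic ester). The reactant is an acetate ester, and every species in the scheme is neutral as drawn, with no formal charge on any atom. Its carbon C1 is a stereocentre and bears four different things: one hydrogen, a propyl chain, the methyl carbon C6 and the ester oxygen O2. O2 links C1 to the carbonyl carbon C9, and C9 also bears a methyl group and the doubly bonded oxygen O3. H6 is one of the three hydrogens on C6. The propyl chain and the methyl group on C9 take no part in the bond changes as drawn. At the saddle point the reacting atoms form a ring of six atoms, running C1, O2, C9, O3, H6, C6 and back to C1. Two separate molecules come out. In the alkene, C6-C1 rises to a double bond: C6 is now a methylene end, and C1 bears its hydrogen and the propyl chain, its stereocentre gone. In acetic acid, O2-C9 rises to a double bond and C9-O3 drops to a single bond: O2 is now the carbonyl oxygen, and O3 is the hydroxyl oxygen bearing the former H6.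

Electronic energies in the gas phase, barriers from the reactant at its lowest located minimum; both levels on geometries from B3LYP-D3(BJ)/def2-SVP. Between B3LYP-D3(BJ)/def2-SVP and B3LYP-D3(BJ)/def2-TZVP this step's barrier moves by -1.8 kcal/mol: from 46.4 kcal/mol to 44.6 kcal/mol. Among the 95 steps of its class computed alike the median move is -1.0 kcal/mol; between -1.9 kcal/mol and 0.0 kcal/mol lie eight of ten: this step lies inside that span. What to allow for on a next step of this class computed alike: 1.0 kcal/mol around the barrier at B3LYP-D3(BJ)/def2-SVP with the class's median added, as in eight of ten or more of these steps. This step's own sum, 45.4 kcal/mol, misses its barrier at B3LYP-D3(BJ)/def2-TZVP by 0.8 kcal/mol: within the allowance; taken as it is, the barrier at B3LYP-D3(BJ)/def2-SVP misses that at B3LYP-D3(BJ)/def2-TZVP by 1.8 kcal/mol; this step is one of the 95 steps counted.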